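`O=[C:5]1[CH2:8][C@H:7]2O[C@@H:1]12`

Bonds to track, by atom label: C5-C8, C7-C1, C5-C1 and C8-C7, in `O=[C:5]1[CH2:8][C@H:7]2O[C@@H:1]12>>O=[C:5]=[CH:1]O[CH:7]=[CH2:8]`. Sorted by what happens to the bonds, this step stands with steps that start from one molecule, from two public data sets, recomputed at one level, in which likewise two carbon-carbon bonds break and two carbon-carbon single bonds become double bonds. For the class it counts which bonds change and which of them share an atom, nothing else in the molecule; no member has more than 10 non-hydrogen atoms.

The reactant is a cyclobutanone with an epoxide fused onto it. The four-membered carbon ring runs C5, C8, C7, C1, and one oxygen bridges C7 and C1, making a three-membered ring that shares the C7-C1 bond. C5 is the carbonyl carbon, joined to C8 and C1. C8 is a methylene carbon between C5 and C7. C7 and C1 each bear one hydrogen and the ring oxygen, and both are stereocentres as drawn.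

C5-C8 breaks, and C7-C1 breaks in the same step. C5-C1 rises to a double bond, and C8-C7 rises to a double bond.

The product is an open chain with no ring and no stereocentre, a vinyl ether of a ketene. C5 is now the central ketene carbon, double-bonded to its oxygen and to C1. C1 bears one hydrogen and the ether oxygen, C7 bears one hydrogen and that same oxygen, and C8 is a terminal methylene.

Both barriers count from the minimum at the reactant end of the path, at B3LYP-D3(BJ)/def2-SVP in the gas phase, with geometries and harmonic frequencies of that level; in this class one molecule passes through the saddle point. At absolute zero the vibrations still hold energy, the zero-point energy; its change up to the saddle point corrects the electronic barrier. This step's barrier goes from 29.2 kcal/mol in electronic energy to 27.4 kcal/mol with zero-point energy: by -1.8 kcal/mol. -3.1 kcal/mol is the median correction over 63 of the class's steps, and -4.4 kcal/mol to -2.0 kcal/mol holds four in five of them; the step told here lies over that range. An estimate for a further step of the class: its electronic barrier with 3.1 kcal/mol taken off, give or take 1.3 kcal/mol; at least four counted steps in five bear that out. Tried on this step: 29.2 kcal/mol with 3.1 kcal/mol taken off comes to 26.1 kcal/mol; the calculation gives 27.4 kcal/mol: 1.3 kcal/mol off, inside the margin; the margin is the greater distance from the median to an end of the range, so a step past the end nearer the median may still fall inside it.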